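How far along its path does the saddle point of this step lie, `[CH:6]#[N+:3][S-:8].COC(=O)[C:4]#[C:7]C(F)(F)F>>COC(=O)[c:4]1[cH:6][n:3][s:8][c:7]1C(F)(F)F`, and does the step go with its class?

Two bonds have to be made, C6-C4 and S8-C7. The bonds C6-N3 and C4-C7 stay as links between the same atoms, each drawn as a triple bond on the left of the arrow and as a ring bond on the right. Those four are all the bonds that change.

The step drawn here, read from left to right, is a 1,3-dipolar cycloaddition of a nitrile sulfide to an alkyne.

Let us take the partners one at a time and read what each brings. The dipole is `[CH:6]#[N+:3][S-:8]`, a chain of three heavy atoms. C6 is its carbon end and carries one hydrogen beside its link to N3. N3 stands in the middle and bears the formal positive charge. S8 is the other end, bears the formal negative charge, and has N3 as its sole neighbour.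

The alkyne is `COC(=O)[C:4]#[C:7]C(F)(F)F`. Its two triple-bonded carbons are C4 and C7, and each carries one group. C4 carries a methyl ester group, joined through the carbonyl carbon. C7 carries a trifluoromethyl group, whose carbon holds three fluorine atoms. Hydrogen stands on neither alkyne carbon.

Now pair the ends as the labels do. C6, the end with the hydrogen, meets C4, the carbon with the ester group. S8 meets C7, the carbon with the trifluoromethyl group. So the sulfur end of the dipole ends up bonded to the carbon bearing the fluorinated group, and the ester-bearing carbon ends up beside the carbon that keeps its hydrogen. N3 stays between C6 and S8 and takes on no new neighbour.

The product is `COC(=O)[c:4]1[cH:6][n:3][s:8][c:7]1C(F)(F)F`. Its ring has five members: one nitrogen, one sulfur and three carbons. The two formal charges of the dipole are gone from the drawing. The ester group and the trifluoromethyl group stand on neighbouring ring carbons, and the third ring carbon carries the hydrogen. How far have C6-C4 and S8-C7 come at the saddle point of the path?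

At B3LYP-D3(BJ)/def2-SVP in the gas phase: electronic energies, counted from the complex of the two partners; a bond's progress is the share made of its change in Wiberg bond order between the path's two ends. 8.5 kcal/mol up to the saddle point, -83.7 kcal/mol from end to end of the path. At the saddle point C6-C4 measures 2.36 Å (bond order 0.18) and S8-C7 measures 2.77 Å (bond order 0.20). 15%: so far, on the mean, the two forming bonds have come at the saddle point; over 205 steps of the class, computed alike, the median is 18%, and the middle eight tenths run from 16% to 20%: this step lies at the lower edge of that span, within a point of its end. Halved at the median of their reaction energies, -75.4 kcal/mol, these steps show a median of 17% at the saddle points of the more downhill half and of 19% in the other half: in this class the bonds have come less far at the saddle points of the more downhill steps; this step is of the more downhill half. Three classes, computed alike and ordered by their median reaction energies, each with that median and, behind it, the median of how far the bonds have come at its saddle points: this step's own class, 205 steps: -75.4 kcal/mol, 18%; 2,117 steps of the kind a Claisen-type [3,3]-sigmatropic rearrangement of an allyl vinyl or allyl aryl ether, sulfide or amine: -16.3 kcal/mol, 44%; 409 steps of the kind a retro-hetero-Diels-Alder loss of carbon dioxide from a 3,6-dihydro-2-pyranone to a diene: -0.4 kcal/mol, 53%. Within 2 points of the median of this step's class: there lie eight of ten or more of its steps, and so much a next step of the class has to allow for; less far the more downhill that next step is. On the same geometries the more reliable ωB97M-V/def2-TZVP gives this step a reaction energy of -91.8 kcal/mol. At ωB97M-V/def2-TZVP the median reaction energy for this step's class would be about -83 kcal/mol in place of -75.4 kcal/mol.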